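How does this four-membered ring open to the Z-alkene and to the E-alkene, and how high is the barrier on each path?

Let us begin with the drawing, `C[C@@:3]1(c2ccco2)[CH:7]=[CH:8][C:9]1=O`. C3 is a ring carbon with four carbon neighbours: a methyl group, a furan ring joined through the carbon next to its oxygen, and the ring atoms C7 and C9. C9 is the carbonyl carbon of the ring. C7 and C8 are the two ring carbons joined by the double bond, each with one hydrogen, and C8 stands between C7 and C9. The E-alkene path is drawn from `C[C@:3]1(c2ccco2)[CH:7]=[CH:8][C:9]1=O`, with the same connections and the opposite handedness drawn at C3. The two drawings are mirror images, and the hand drawn is arbitrary: either enantiomer can take either path.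

Now read the two reactions as drawn. The Z-alkene path is `C[C@@:3]1(c2ccco2)[CH:7]=[CH:8][C:9]1=O>>C/[C:3](c1ccco1)=[CH:7]/[CH:8]=[C:9]=O`, and the E-alkene path is `C[C@:3]1(c2ccco2)[CH:7]=[CH:8][C:9]1=O>>C/[C:3](c1ccco1)=[CH:7]\[CH:8]=[C:9]=O`. C9-C3 breaks on both paths. In the drawn products, C7-C3 rises to a double bond, C8-C7 drops to a single bond and C9-C8 rises to a double bond. The ring has become an open chain, and C3 has three neighbours now. The bonds are the same on the two paths, and the fork lies in the new double bond between C3 and C7. In the Z-alkene the furan ring stands on the same side of it as C8; in the E-alkene the methyl group stands on that side.

That leaves some open questions. What happens at C9-C3 at each transition state? Where on each path does that transition state stand? How high is each barrier, and how do the two ends of each path compare?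

Take the transition states first, and a word on terms: bond orders are Wiberg bond orders in the IAO basis, at B3LYP-D3(BJ)/def2-SVP. Setting the two saddle points side by side, the two paths are about the same in the C9-C3 distance and the share of its change in bond order that C9-C3 has made, all at the transition state. As for their place on the paths, the transition state is late in both paths.

Next come the energies, and here is their common ground: the setting, unless another is named: electronic energy, ωB97M-V/def2-TZVP//B3LYP-D3(BJ)/def2-SVP, the gas phase; a barrier is measured from the minimum at the reactant end of the path. For the barriers themselves, from the E-alkene path to the Z-alkene path the barrier in electronic energy above the minimum at the reactant end of the path at ωB97M-V/def2-TZVP//B3LYP-D3(BJ)/def2-SVP in the gas phase goes up by 2.4 kcal/mol, from 26.3 kcal/mol to 28.7 kcal/mol. The verdict on the two paths is this: the E-alkene path is favoured over the Z-alkene path, of the paths computed. And the two ends of each path? The reaction energy in electronic energy between the minima at the two ends of the path at ωB97M-V/def2-TZVP//B3LYP-D3(BJ)/def2-SVP in the gas phase on the E-alkene path, -5.6 kcal/mol, and that on the Z-alkene path, -5.6 kcal/mol, are about the same.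

You can set a second pair of barriers beside the first, from the level of the geometries. The E-alkene path has a barrier of 20.8 kcal/mol in electronic energy above the minimum at the reactant end of the path at B3LYP-D3(BJ)/def2-SVP in the gas phase on the E-alkene path. The Z-alkene path has a barrier of 24.1 kcal/mol in electronic energy above the minimum at the reactant end of the path at B3LYP-D3(BJ)/def2-SVP in the gas phase on the Z-alkene path.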